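Here is today's reaction, as drawn: `COC(=O)C[C:6]#[N+:7][S-:4].CO/[CH:2]=[CH:1]/C>>COC(=O)C[C:6]1=[N:7][S:4][C@@H:1](C)[C@@H:2]1OC`. What catches your eye before anything else? The forecaster reasoned that the methoxy group on C2 would push electron density onto C1. It reasoned that C6 would be the electrophilic end of the dipole, and that it would reach for that carbon.

Now let us name what we are looking at. As drawn, from left to right, this step is a 1,3-dipolar cycloaddition of a nitrile sulfide to an alkene. Partner A is `COC(=O)C[C:6]#[N+:7][S-:4]`, which bears S4, C6 and N7, and partner B is `C/[CH:1]=[CH:2]/OC`, which bears C1 and C2.

Read the drawing slowly with me. Partner A has C6, N7 and S4 in a row, and a methylene stands between C6 and the ester group. Partner B has its double bond between C1 and C2, with the methoxy group on C2 and the methyl group on C1. Two bonds form, C6-C2 and S4-C1. The product as drawn holds a five-membered ring.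

You see the catch, don't you? C6 goes to the carbon bearing the methoxy group, and sulfur takes the other one. The forecaster judged this pairing a weaker match of the two ends. It expected a barrier somewhat above the lowest that dipoles of this kind show. It also reasoned that nitrile sulfides would be reactive enough to keep the climb in check. The ester group, behind its methylene, should have scant influence on the dipole.

What about the two contacts at the saddle point? The forecaster reasoned that a carbon-carbon bond would end up short in the product and a carbon-sulfur bond long. It judged that soft, polarizable sulfur would keep the S4-C1 contact loose. And the position of the saddle point along the path? The forecaster expected an early transition state because it judged the step strongly exothermic. Both partners should stay close to their isolated geometries there.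

Now open the calculation. The path has a single stage. What lengths do the two new bonds have at the saddle point? Take the carbon-carbon contact: the optimised structure has a C6-C2 distance of 2.14 Å at the transition state. The forecast of 2.25 Å for C6-C2 was 0.11 Å too long, which counts as a hit. For comparison, the product carries a C6-C2 distance of 1.53 Å at the product end of the path.

Next, the sulfur side, where the computed structure shows an S4-C1 distance of 2.78 Å at the transition state. The forecast of 2.50 Å for S4-C1 was 0.28 Å too short. In the product you then find an S4-C1 distance of 1.86 Å at the product end of the path.

How high is the climb, then, and what does it cost each partner? Barriers are counted from the complex of the two partners; unless something else is named they are given in electronic energy, in the gas phase, at ωB97M-V/def2-TZVP//B3LYP-D3(BJ)/def2-SVP. Take the separated molecules as your start, and the calculation tells you that the 19.5 kcal/mol of electronic energy to distort partner A, the 7.6 kcal/mol of electronic energy to distort partner B and the electronic interaction energy of -21.8 kcal/mol between them add up to the barrier of 5.3 kcal/mol in electronic energy above the separated molecules at B3LYP-D3(BJ)/def2-SVP in the gas phase. Look at how that cost divides between the two. The electronic distortion energy of partner B at B3LYP-D3(BJ)/def2-SVP in the gas phase, 7.6 kcal/mol, is smaller than that of partner A, 19.5 kcal/mol.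

Now take the complex of the two partners as your start. From there the calculation arrives at a barrier of 20.1 kcal/mol in electronic energy above the complex of the two partners at ωB97M-V/def2-TZVP//B3LYP-D3(BJ)/def2-SVP in the gas phase. The blind forecast of 14.0 kcal/mol for the barrier in electronic energy above the complex of the two partners at ωB97M-V/def2-TZVP//B3LYP-D3(BJ)/def2-SVP in the gas phase was 6.1 kcal/mol too low. For the overall change you get a reaction energy of -41.5 kcal/mol in electronic energy between the minima at the two ends of the path at ωB97M-V/def2-TZVP//B3LYP-D3(BJ)/def2-SVP in the gas phase.

Which pair of frontier orbitals sits nearer in energy? Compare the two crossings. The gap from the HOMO of partner A to the LUMO of partner B at B3LYP-D3(BJ)/def2-SVP, 6.9 eV, is larger than the gap from the HOMO of partner B to the LUMO of partner A at B3LYP-D3(BJ)/def2-SVP, 5.4 eV.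

One question remains: what does the saddle point look like in its electrons? The charges are IAO charges and the bond orders are of Wiberg's kind, in the IAO basis, at B3LYP-D3(BJ)/def2-SVP. For the two new bonds you read a C6-C2 bond order of 0.33 at the transition state and an S4-C1 bond order of 0.26. Inside the partners themselves you read a C6-N7 bond order of 2.14 and a C2-C1 bond order of 1.52.

What is happening on sulfur? Start with -0.14 e on S4 at the reactant end of the path, then set beside it -0.03 e on S4 at the transition state.

How far along are the new bonds? The saddle point has a synchronicity of 0.88 at the transition state. C6-C2 has made 34% of its change in bond order at the transition state, and S4-C1 has made 27% of its change in bond order. The two forming bonds have made 31% of their change in bond order on average. The blind forecast that the transition state would be early holds: the saddle point is early.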